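The reaction `O=c1o[cH:8][cH:2][cH:6][cH:3]1.c1coc([CH:9]=[CH2:4])c1>>O=C1O[C@@H:8]2[CH:2]=[CH:6][C@H:3]1[CH2:4][C@@H:9]2c1ccco1` places the ring oxygen on C8 and the ring carbonyl carbon on C3, while on the other partner C9 carries the furan ring and C4 is a terminal methylene. The step drawn here, read from left to right, is a Diels-Alder reaction of a 2-pyrone with an alkene. The pyrone `O=c1[cH:3][cH:6][cH:2][cH:8]o1` is a six-membered ring of five carbons and one oxygen, with a carbonyl group at the carbon beside that oxygen; C2 and C6 lie between C8 and C3 and each bears one hydrogen. The alkene `[CH2:4]=[CH:9]c1ccco1` is a furan with a vinyl group on the ring carbon beside the furan oxygen. C3-C4 forms and C8-C9 forms, joining the two ends of the four-carbon stretch of the pyrone to the two vinyl carbons. C4-C9 drops to a single bond, C3-C6 and C2-C8 each drop to a single bond, and C6-C2 rises to a double bond. The product holds a new six-membered carbocycle, bridged between C3 and C8 by the lactone link. C3 now bears the carbonyl carbon, C4, C6 and one hydrogen; C8 bears the ring oxygen, C2, C9 and one hydrogen; C9 bears the furan ring, C4, C8 and one hydrogen, and C4 is a ring methylene. Gas phase, electronic energies, barriers from the separated molecules; the geometries come from B3LYP-D3(BJ)/def2-SVP. This step's barrier reads 27.3 kcal/mol at B3LYP/def2-SVP and 16.8 kcal/mol at B3LYP-D3(BJ)/def2-SVP, a move by -10.5 kcal/mol. Of its class 180 steps are computed alike: for them that move has a median of -12.4 kcal/mol, and eight of ten lie between -13.5 kcal/mol and -11.0 kcal/mol: this step lies over the upper end of that span. What to allow for on a next step of this class computed alike: 1.4 kcal/mol around the barrier at B3LYP/def2-SVP with the class's median added, as in eight of ten or more of these steps. On this step itself the barrier at B3LYP/def2-SVP lies 10.5 kcal/mol from the one at B3LYP-D3(BJ)/def2-SVP; the median added brings it to 14.9 kcal/mol, 1.9 kcal/mol away: outside the allowance. This step is not among the 180 steps counted.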